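Start with what the forecaster could see and what it could not. It had the structures, the bonds that change, the level and the medium, and it had no number of any kind. The reaction is drawn like this: `C/[CH:7]=[N:2]/O.N#[C:3][O:4]N>>C[CH:7]([N:2](O)[C:3]#N)[O:4]N`. Partner A is `N#[C:3][O:4]N`, which bears C3 and O4, and partner B is `C/[CH:7]=[N:2]/O`, which bears N2 and C7. Which bonds change? N2-C3 and C7-O4 form, O4-C3 breaks, and C7-N2 drops to a single bond. At the transition state the reacting atoms form a ring of four atoms.

How would you run this in your head with nothing but that drawing? The forecaster reasoned that N2 would use its lone pair as the nucleophile and attack C3. It thought C3 strongly electrophilic because the cyano nitrogen and the attached oxygen would drain electron density from it. It pictured O4 being pushed off C3 and captured by C7 as N2 bonded to C3. Would such a four-center exchange come cheap? The forecaster argued that it should be unfavorable as a pericyclic process. It reasoned that strong polarization would lend the transition state zwitterionic character and would lower the cost. And the geometry? The forecaster expected O4-C3 to be stretched beyond its normal single-bond length. It expected C7-O4 to be still long since the oxygen would arrive only after the nitrogen had committed to C3. It concluded that the transition state would be central, with N2-C3 largely formed and the oxygen transfer near its midpoint.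

Now open the calculation and walk through the same questions. Take the carbon-oxygen bond of partner A: it comes with an O4-C3 distance of 1.28 Å at the reactant end of the path and an O4-C3 distance of 1.74 Å at the transition state. The forecast of 1.76 Å for O4-C3 came out 0.02 Å too long, which counts as a hit. What about the new partner of the oxygen? The optimised structure has a C7-O4 distance of 2.14 Å. The forecast of 2.02 Å for C7-O4 came out 0.12 Å too short, which counts as a hit. The remaining new bond shows an N2-C3 distance of 1.46 Å, and the path ends with an N2-C3 distance of 1.35 Å at the product end of the path.

How far has each bond come? For that question, the bond orders are of Wiberg's kind, in the IAO basis and the charges are IAO charges, at B3LYP-D3(BJ)/def2-SVP. You read off an N2-C3 bond order of 0.87 at the transition state and a C7-O4 bond order of 0.30, then an O4-C3 bond order of 0.47. The double bond of partner B carries a C7-N2 bond order of 1.40. N2-C3 has made 75% of its change in bond order, and O4-C3 has made 61% of its change in bond order. C7-O4 has made 31% of its change in bond order. The three forming and breaking bonds have made 56% of their change in bond order on average. The blind forecast that the transition state would be central holds: the saddle point is central. Along the path the bonds change in one stage, and along the path C7-O4 lags behind N2-C3.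

Where does the charge go? Partner A has taken up 0.42 e of charge at the transition state, and partner B has given up 0.42 e of charge at the transition state. Which pair of orbitals lies closer? The gap from the HOMO of partner A to the LUMO of partner B at B3LYP-D3(BJ)/def2-SVP, 8.7 eV, is larger than the gap from the HOMO of partner B to the LUMO of partner A at B3LYP-D3(BJ)/def2-SVP, 6.3 eV.

That leaves the cost. The level is ωB97M-V/def2-TZVP//B3LYP-D3(BJ)/def2-SVP in the gas phase and the energies are given in electronic energy, unless something else is named; a barrier is counted from the complex of the two partners. Begin with the bill for each partner. The 62.4 kcal/mol of electronic energy to distort partner A, the 5.5 kcal/mol of electronic energy to distort partner B and the electronic interaction energy of -27.4 kcal/mol between them add up to the barrier of 40.5 kcal/mol in electronic energy above the separated molecules at B3LYP-D3(BJ)/def2-SVP in the gas phase. For the step as a whole the calculation has a reaction energy in electronic energy between the minima at the two ends of the path at ωB97M-V/def2-TZVP//B3LYP-D3(BJ)/def2-SVP in the gas phase that comes to -7.1 kcal/mol. The figure you have been waiting for is a barrier of 57.5 kcal/mol in electronic energy above the complex of the two partners at ωB97M-V/def2-TZVP//B3LYP-D3(BJ)/def2-SVP in the gas phase. The blind forecast of 38.0 kcal/mol for the barrier in electronic energy above the complex of the two partners at ωB97M-V/def2-TZVP//B3LYP-D3(BJ)/def2-SVP in the gas phase came out 19.5 kcal/mol too low.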